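`O=[C:7]=[C:4](F)F.CC(C)(Cl)[C:5]#[CH:8]`

Can you take me through what happens when this ketene and this alkyne combine?

Gladly, and we start with the bonds that have to be made. Two bonds form, C4-C5 and C7-C8, and the drawing shows none that breaks. Here is the reaction with its labels: `O=[C:7]=[C:4](F)F.CC(C)(Cl)[C:5]#[CH:8]>>CC(C)(Cl)[C:5]1=[CH:8][C:7](=O)[C:4]1(F)F`.

Read the labels off the left side. In the ketene, C4 carries the two fluorine atoms and is double-bonded to C7, and C7 is double-bonded to the oxygen. In the alkyne, C5 and C8 share the triple bond. C8 is the terminal carbon with its hydrogen, and C5 carries the carbon that holds the chlorine and the two methyl groups.

Now the right side. C4 is bonded to C5 and C7 to C8, and the links C4-C7 and C8-C5 remain. C4-C7 is drawn double on the left and single on the right. C8-C5 is drawn triple on the left and double on the right. C7 keeps its oxygen and C4 keeps both fluorine atoms. The product holds a ring of four carbon atoms.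

As drawn, from left to right, this step is a [2+2] cycloaddition of a ketene with an alkyne to a cyclobutenone.

To follow the path we need two conventions. Unless something else is named, an energy here is an electronic energy at B3LYP-D3(BJ)/def2-SVP in the gas phase and a barrier is counted from the complex of the two partners. Bond orders are Wiberg bond orders in the IAO basis.

Keep your eye on two pairs of atoms, C4 with C5 and C7 with C8, as we walk from the reactant end. 1% of the way along the stretch of the path in which the bonds change, the electronic energy at B3LYP-D3(BJ)/def2-SVP in the gas phase lies 4.0 kcal/mol above the complex of the two partners; C4-C5 measures 2.96 Å (bond order 0.02), C7-C8 measures 2.41 Å (0.10).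

Where does the transition state lie? 16% of the stretch of the path in which the bonds change lies before the transition state. And how high does it stand? The calculation finds a barrier that comes to 6.5 kcal/mol above the complex of the two partners, in electronic energy at B3LYP-D3(BJ)/def2-SVP in the gas phase. Right beside it stands a barrier that comes to 9.4 kcal/mol above the complex of the two partners, in electronic energy at ωB97M-V/def2-TZVP//B3LYP-D3(BJ)/def2-SVP in the gas phase.

Which of the two new bonds has come further there? C7-C8 is further along than C4-C5 at the transition state. Does that make the transition state early or late? Early or late is judged here by the bond orders: on average the two forming bonds have come 20% of their way at the transition state (early under 40%, late over 60%), which makes it early; the place on the way, in per cent of the stretch, is a second measure.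

Do C4-C5 and C7-C8 change together or one after the other? Along the path C7-C8 changes before C4-C5. Each bond has its own mark on the stretch: C7-C8 is half changed at 21% of the stretch of the path in which the bonds change, and C4-C5 is half changed at 63% of that stretch. The path runs in two stages through a single transition state, with no minimum between them.

Now look again at C4-C5 and C7-C8. 74% of the way along the stretch of the path in which the bonds change, the electronic energy at B3LYP-D3(BJ)/def2-SVP in the gas phase lies 17.5 kcal/mol below the complex of the two partners; C4-C5 measures 2.07 Å (bond order 0.61), C7-C8 measures 1.51 Å (0.95). The point at 74% of that stretch is not the path's end: its energy stands 54.3 kcal/mol above the minimum at the product end of the path. For the whole step, the calculation gives a reaction energy of -71.8 kcal/mol between the minima at the two ends of the path, in electronic energy at B3LYP-D3(BJ)/def2-SVP in the gas phase.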